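`CN(C)C(=O)[c:2]1[n:4][n:5][cH:11][n:9][n:6]1.[CH:1]#[CH:8]`

We have two bonds to make on this board, C2-C1 and C11-C8, and the reaction as drawn is `CN(C)C(=O)[c:2]1[n:4][n:5][cH:11][n:9][n:6]1.[CH:1]#[CH:8]>>CN(C)C(=O)[C@@:2]12[N:4]=[N:5][C@@H:11]([N:9]=[N:6]1)[CH:8]=[CH:1]2`. C2 carries the dimethylamide group and C11 carries a hydrogen. The two stand opposite each other in the six-membered ring, which runs C2, N4, N5, C11, N9, N6. The alkyne carbons C1 and C8 each take one of these ring carbons. In the product, C2 and C11 are the bridgeheads of a bicycle with three two-atom bridges: N4 and N5, N6 and N9, C1 and C8. Reading the drawing, C2-N4, C2-N6, N5-C11 and N9-C11 each drop to a single bond, N4-N5 and N6-N9 each rise to a double bond, and C1-C8 drops to a double bond.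

The step drawn here, read from left to right, is a Diels-Alder reaction of an azine with an alkyne.

We take the saddle point and the minima on both sides as optimised at B3LYP-D3(BJ)/def2-SVP, and every other level we write down is a single point on those geometries. What does each of those levels do to the barrier? How high does the barrier stand at each of them? And what does the reaction energy come to? For the numbers, the level is B3LYP-D3(BJ)/def2-SVP in the gas phase, the energies are given in electronic energy and a barrier is counted from the separated molecules, unless something else is named.

We take the shifts ahead of the barriers, one level at a time, going through one functional after another and one basis set after another. On the opening line of the board, going from B3LYP-D3(BJ)/def2-SVP to B3LYP/6-31G(d)//B3LYP-D3(BJ)/def2-SVP, in electronic energy in the gas phase, raises the barrier, counted from the separated molecules, by 5.7 kcal/mol. On the second line, going from B3LYP-D3(BJ)/def2-SVP to B3LYP-D3(BJ)/def2-TZVP//B3LYP-D3(BJ)/def2-SVP, in electronic energy in the gas phase, raises the barrier, counted from the separated molecules, by 3.9 kcal/mol. On the third line, going from B3LYP-D3(BJ)/def2-SVP to M06-2X/def2-TZVP//B3LYP-D3(BJ)/def2-SVP, in electronic energy in the gas phase, raises the barrier, counted from the separated molecules, by 4.5 kcal/mol. We move on to the fourth line, where going from B3LYP-D3(BJ)/def2-SVP to ωB97X-D/6-311+G(d,p)//B3LYP-D3(BJ)/def2-SVP, in electronic energy in the gas phase, raises the barrier, counted from the separated molecules, by 6.0 kcal/mol. And on the fifth line, going from B3LYP-D3(BJ)/def2-SVP to ωB97X-D/def2-TZVP//B3LYP-D3(BJ)/def2-SVP, in electronic energy in the gas phase, raises the barrier, counted from the separated molecules, by 7.5 kcal/mol.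

Now we write the barriers themselves beside those lines, in the same order of levels. How high does the saddle point stand at each? With the saddle point and the minima on both sides kept as optimised at B3LYP-D3(BJ)/def2-SVP, the barrier in electronic energy above the separated molecules in the gas phase comes to 7.7 kcal/mol at B3LYP-D3(BJ)/def2-SVP, 13.4 kcal/mol at B3LYP/6-31G(d), 11.6 kcal/mol at B3LYP-D3(BJ)/def2-TZVP, 12.2 kcal/mol at M06-2X/def2-TZVP, 13.7 kcal/mol at ωB97X-D/6-311+G(d,p) and 15.2 kcal/mol at ωB97X-D/def2-TZVP.

Now the reaction energies, in the same order of levels. We begin that column with a -47.1 kcal/mol reaction energy in electronic energy between the separate, relaxed molecules of the two sides at B3LYP-D3(BJ)/def2-SVP in the gas phase and a -42.7 kcal/mol reaction energy in electronic energy between the separate, relaxed molecules of the two sides at B3LYP/6-31G(d)//B3LYP-D3(BJ)/def2-SVP in the gas phase. Then come a -40.9 kcal/mol reaction energy in electronic energy between the separate, relaxed molecules of the two sides at B3LYP-D3(BJ)/def2-TZVP//B3LYP-D3(BJ)/def2-SVP in the gas phase and a -43.5 kcal/mol reaction energy in electronic energy between the separate, relaxed molecules of the two sides at M06-2X/def2-TZVP//B3LYP-D3(BJ)/def2-SVP in the gas phase. The column closes with a -44.8 kcal/mol reaction energy in electronic energy between the separate, relaxed molecules of the two sides at ωB97X-D/6-311+G(d,p)//B3LYP-D3(BJ)/def2-SVP in the gas phase and a -43.2 kcal/mol reaction energy in electronic energy between the separate, relaxed molecules of the two sides at ωB97X-D/def2-TZVP//B3LYP-D3(BJ)/def2-SVP in the gas phase.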